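Bonds to make and break, read off `CO/[C:3]([CH3:4])=[CH:9]/[C:2](C)=[O:6]>>CO[C:3](=[CH2:4])/[CH:9]=[C:2](/C)[OH:6]`: H4-O6 forms and H4-C4 breaks. The step drawn here, read from left to right, is a [1,5] sigmatropic shift of hydrogen from a methyl group, cis to the carbonyl group, to the oxygen of an enone or enal, giving a dienol. Left side: `CO/[C:3]([CH3:4])=[CH:9]/[C:2](C)=[O:6]`, an open-chain enone; its ketone carbon C2 carries O6 and is bonded to C9, one end of the double bond C3-C9. Right side: `[CH2:4]=[C:3](/[CH:9]=[C:2](/C)[OH:6])OC`, the dienol, also open-chain. C4 starts as the methyl carbon that carries H4 and ends as a methylene end, while O6 starts as the carbonyl oxygen and ends as the hydroxyl oxygen on C2. Along the chain, C4-C3 rises to a double bond, C3-C9 drops to a single bond, C9-C2 rises to a double bond, and C2-O6 drops to a single bond. The methoxy group sits on C3, and C2 bears a second methyl group, one that holds no reacting hydrogen. The class is one in which one molecule becomes another; both reaction energies are differences between the reactant and the product, each at its lowest located minimum, product side less reactant side; geometries, harmonic frequencies and energies are all computed at B3LYP-D3(BJ)/def2-SVP in the gas phase. The electronic reaction energy of this step, 9.4 kcal/mol, becomes 10.2 kcal/mol with zero-point energy: the correction amounts to +0.8 kcal/mol. The correction is a change in zero-point energy, the energy that every vibration keeps even at absolute zero: as many molecules leave as entered, and what changes is how stiff the vibrations are. For the 14,077 computed steps of whatever class in which one molecule becomes another, the largest with 26 non-hydrogen atoms, the median of the corrections is 0.0 kcal/mol and four in five fall between -0.9 kcal/mol and +1.8 kcal/mol; for any such step of a class not counted here the electronic reaction energy stands as the estimate; margin 1.8 kcal/mol. +0.8 kcal/mol is the median correction of 153 counted steps of this one class; four in five of them lie from +0.5 kcal/mol to +1.0 kcal/mol; the step told here stands inside that range. To estimate the reaction energy with zero-point energy of a further step of this class, add 0.8 kcal/mol to its electronic reaction energy and allow 0.3 kcal/mol (how far that range reaches from its median); the margins told here describe the correction's spread, not the reaction energy's accuracy. On this step the coarser rule adds nothing: 9.4 kcal/mol against 10.2 kcal/mol computed, 0.8 kcal/mol apart, inside the coarser rule's margin of 1.8 kcal/mol. With the class's median, 9.4 kcal/mol plus 0.8 kcal/mol, the estimate for this step, 10.2 kcal/mol, meets the computed value to the tenth; of the two the class's rule lands nearer.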